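Let us put both reactions on the board and read them as drawn. The first is `O=[C:7]=[N:1]C(O)O.[H][H]>>O=[CH:7][NH:1]C(O)O`. N1 carries the dihydroxymethyl group, whose carbon holds two hydroxyl groups and one hydrogen; C7 holds just the oxygen and N1. In the other member, `NC(O)(O)[N:1]=[C:7]=O`, an amino group stands on that same carbon in place of the hydrogen. In both, Ha goes to N1 and Hb goes to C7. C7-Hb forms, N1-Ha forms, Ha-Hb breaks and N1-C7 drops to a single bond. The reacting atoms N1, C7, Ha and Hb make a ring of four atoms at the transition state. The varied group stands on N1, an atom that gains a bond, and the swap itself happens one atom further out, on the carbon next to N1.

From the structures alone the forecaster reasoned that a third electronegative atom on that carbon would draw electron density away from N1. It thought that N1 would then be a weaker acceptor for the proton-like Ha. The extra amino group was thought to tie up the nitrogen or oxygen of the reactant in the complex, and that would lower the starting point more than the transition state. Both effects should point the same way, toward a somewhat higher barrier for the amino(dihydroxy)methyl member. The forecaster concluded that the dihydroxymethyl member would have the lower barrier, and it guessed a figure for the gap.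

Energies are given in electronic energy at ωB97M-V/def2-TZVP//B3LYP-D3(BJ)/def2-SVP in the gas phase, unless something else is named, and a barrier is counted from the complex of the two partners. On the order of the two barriers, the blind forecast that the dihydroxymethyl member would have the lower barrier does not hold: the barrier in electronic energy above the complex of the two partners at ωB97M-V/def2-TZVP//B3LYP-D3(BJ)/def2-SVP in the gas phase for the dihydroxymethyl member, 60.9 kcal/mol, is higher than that for the amino(dihydroxy)methyl member, 59.3 kcal/mol. The blind forecast of 2.0 kcal/mol for the gap by which the dihydroxymethyl member would lie below the other, both barriers taken in electronic energy above the complex of the two partners at ωB97M-V/def2-TZVP//B3LYP-D3(BJ)/def2-SVP in the gas phase, came out 3.6 kcal/mol too large. Read from one member to the other, the barrier in electronic energy above the complex of the two partners at ωB97M-V/def2-TZVP//B3LYP-D3(BJ)/def2-SVP in the gas phase of the amino(dihydroxy)methyl member lies 1.6 kcal/mol below that of the dihydroxymethyl member.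

We now stand at the two transition states and take the bonds one at a time. The bond orders are of Wiberg's kind, in the IAO basis and the charges are IAO charges, at B3LYP-D3(BJ)/def2-SVP. The amino group sits on the carbon next to N1. We begin at that nitrogen, with N1-Ha. At the transition state of the dihydroxymethyl member, N1-Ha is less advanced than Ha-Hb, and at the transition state of the amino(dihydroxy)methyl member, Ha-Hb is further along than N1-Ha. Then we move across the ring to C7 and ask about C7-Hb. Ha-Hb is further along than C7-Hb at the transition state of the dihydroxymethyl member, and at the transition state of the amino(dihydroxy)methyl member, Ha-Hb is further along than C7-Hb. Setting the two forming bonds side by side, C7-Hb and N1-Ha are about equally far along at the transition state of the amino(dihydroxy)methyl member.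

And where does each saddle point sit along the path? The transition state is central in both members. Now the shares and the charges on the four reacting atoms, member beside member: the two members are about the same in the share of its change in bond order that C7-Hb has made, the share of its change in bond order that N1-Ha has made, the share of its change in bond order that Ha-Hb has made, the charge on Hb, the charge on Ha, the charge on N1 and the charge on C7, all at the transition state. At the far end of the path, the reaction energy in electronic energy between the minima at the two ends of the path at ωB97M-V/def2-TZVP//B3LYP-D3(BJ)/def2-SVP in the gas phase for the dihydroxymethyl member, -27.9 kcal/mol, and that for the amino(dihydroxy)methyl member, -27.7 kcal/mol, are about the same.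

Two further barriers come from the geometry calculation itself. There the dihydroxymethyl member has a 59.5 kcal/mol barrier in electronic energy above the complex of the two partners at B3LYP-D3(BJ)/def2-SVP in the gas phase for the dihydroxymethyl member. Beside it stands a 58.1 kcal/mol barrier in electronic energy above the complex of the two partners at B3LYP-D3(BJ)/def2-SVP in the gas phase for the amino(dihydroxy)methyl member.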